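Question: how does the reaction `[NH:1]=[CH2:9].[H]/N=C/[CH:8]([OH:2])[CH2:4]C>>[H]/N=C/[CH:8]=[O:2].C[CH2:4][CH2:9][NH2:1]` run along its path, where does its transition state lie, how high is it, and in what sequence do the bonds change?

Answer. At the reactant end there are two molecules, with every bond as drawn. One is the imine `[NH:1]=[CH2:9]`, in which N1 and C9 share a double bond. The other is `[H]/N=C/[CH:8]([OH:2])[CH2:4]C`. Its carbon C8 carries three things of interest: the hydroxyl group made of O2 and H2, the ethyl group that is attached through C4, and the imine carbon of its own chain, which takes no part in what changes.

The products are `[H]/N=C/[CH:8]=[O:2]` and `C[CH2:4][CH2:9][NH2:1]`. Reading one side against the other gives the list of changes. C9-C4 forms, and N1-H2 forms. C4-C8 breaks, and H2-O2 breaks. C8-O2 rises to a double bond, and C9-N1 drops to a single bond. The ethyl group thus moves from C8 to C9, while the hydroxyl hydrogen moves from O2 to N1. The reacting atoms N1, C9, C4, C8, O2 and H2 form a ring of six atoms at the transition state.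

Three things are open. Where on the path is the top? How high is it? Does the transfer of H2 or the transfer of the ethyl group run ahead, or do they go side by side?

Two conventions are needed for the walk along the path. On the energies, what follows is electronic energy at B3LYP-D3(BJ)/def2-SVP in the gas phase wherever nothing else is named, with each barrier counted from the complex of the two partners. On the bonds, bond orders are Wiberg bond orders in the IAO basis.

Is there any resting place between the two ends? In the calculation the path has a single stage. As for the location of the top, the transition state comes at 43% of the stretch of the path in which the bonds change.

At that place the thing to look at is H2 between its two heavy atoms, and C4 between its two carbons: 43% into the stretch of the path in which the bonds change, the electronic energy at B3LYP-D3(BJ)/def2-SVP in the gas phase stands at 63.4 kcal/mol above the complex of the two partners; C9-C4 is 2.43 Å long (bond order 0.30), N1-H2 is 1.11 Å long (0.65), C4-C8 is 2.16 Å long (0.45), H2-O2 is 1.42 Å long (0.24). Weighed by the bond changes as a whole, judged by how far the bond changes have come, the transition state is central.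

The height of this point is a barrier of 63.4 kcal/mol in electronic energy above the complex of the two partners at B3LYP-D3(BJ)/def2-SVP in the gas phase. A single-point energy on the same geometry yields a barrier of 71.5 kcal/mol in electronic energy above the complex of the two partners at ωB97M-V/def2-TZVP//B3LYP-D3(BJ)/def2-SVP in the gas phase.

Now the sequence. For the hydrogen and the new carbon-carbon bond, along the path C9-C4 lags behind N1-H2. For the two carbon-carbon bonds at C4, along the path C9-C4 lags behind C4-C8. The crossing marks of that pair can be given too: C4-C8 is half changed at 41% of the stretch of the path in which the bonds change, and C9-C4 is half changed at 57% of that stretch.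

What is left is the product end. There the question is how close C4 has come to C9, and how distant it stands from C8, once the former H2 sits on N1: 97% into the stretch of the path in which the bonds change, the electronic energy at B3LYP-D3(BJ)/def2-SVP in the gas phase stands at 24.5 kcal/mol above the complex of the two partners; C9-C4 is 1.79 Å long (bond order 0.89), N1-H2 is 1.01 Å long (0.87), C4-C8 is 2.59 Å long (0.03), H2-O2 is 1.80 Å long (0.05).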